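How high a barrier does this step face, and what does its transition state look like?

Start with the drawing: `c1c(c(OC[CH:8]=[CH2:2])[c:9]c(c1)[C@@H]1N(N=C(c2cc(c(OC)c(c2)OC)OC)C1)C)[N+](=O)[O-]>>c1(cc(c(c(OC)c1)OC)OC)C1=NN([C@@H](c2ccc(c3[c:9]2[C@@H:8]([CH2:2])CO3)[N+]([O-])=O)C1)C`. C9 is the radical carbon of the benzene ring. One of its ring neighbours carries the allyloxy oxygen, and the other carries the ring with two nitrogens. C8 is the inner carbon of the allyl double bond, and C2 is its terminal methylene. Between the two structures the new bond C8-C9 forms, and C2-C8 becomes a single bond. Read left to right, the step is a five-membered ring closure by an aryl radical onto an allyl group.

The forecaster reasoned that an aryl radical is very reactive because its unpaired electron is not delocalised into the ring. Trading an alkene pi bond and that radical for a strong carbon-carbon bond should release much energy, and the forecaster concluded that the barrier would be small. The forecaster judged that the main cost would be the short three-atom tether, which should force an approach angle away from the ideal. The forecaster thought the neighbouring ring would add a modest penalty. For the geometry, the forecaster argued that additions of aryl radicals between two molecules have long forming bonds, and that the ring constraint should shorten this slightly.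

Now the saddle point. The optimised structure shows a C8-C9 separation of 2.31 Å at the transition state. The product has C8-C9 of length 1.52 Å at the path's product end. For the double bond, the reactant has C2-C8 measuring 1.32 Å at the path's reactant end, the transition state has C2-C8 of length 1.35 Å at the saddle point, and the product has C2-C8 of length 1.49 Å at the end of the path. The blind forecast of 2.25 Å for C8-C9 at the saddle point is 0.06 Å shorter than the calculated value.

What about the energy? Counting starts at the minimum on the reactant side, with gas-phase electronic energy. Energies and coordinates stem from OrbMol v2, a neural network potential. The step faces a barrier of 5.1 kcal/mol. On the height of that climb, the blind guess of 5.5 kcal/mol for the barrier lies 0.4 kcal/mol over the calculated value. The calculation closes the account with a -30.5 kcal/mol reaction energy from one end of the path to the other. The path started from one starting conformer. The potential mimics ωB97M-V in def2-TZVPD.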